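I begin with `[H]/N=C/C`. I read it atom by atom. A nitrogen with one hydrogen is double-bonded to a carbon. That carbon holds one hydrogen and a methyl group. With labels it is `[H]/[N:2]=[CH:6]/[CH3:9]`. The nitrogen is N2. The carbon next to it is C6. The hydrogen on C6 is Ha. The methyl carbon is C9, and one of its hydrogens is H9.

The partner is `C=C(C)N`, with labels `C=[C:3](C)[NH2:10]`. C3 is the inner carbon of a carbon-carbon double bond. It holds a methyl group and the amino nitrogen N10.

What does the opening step change? On the bonds: in step 1 C3-Ha and N10-C6 form and C6-Ha and C3-N10 break. I read that as a swap between two carbons. C6 trades Ha for N10. C3 trades N10 for Ha. The double bonds stay where they are drawn. The four reacting atoms are C3, Ha, C6 and N10. At the saddle point they form a ring of four atoms.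

How far has each of the four bonds come in that ring? I need a convention for bond orders: bond orders are Wiberg bond orders in the IAO basis and charges are IAO charges, at B3LYP-D3(BJ)/def2-SVP on the data set's geometries. I take the distances and then the bond orders. The optimised saddle point has C3-Ha at 1.37 Å and N10-C6 at 1.63 Å and C6-Ha at 1.56 Å and C3-N10 at 1.51 Å at the saddle point of step 1. For the two forming bonds the calculation finds a C3-Ha bond order of 0.48 and an N10-C6 bond order of 0.71. For the two breaking bonds it has a C6-Ha bond order of 0.31 and a C3-N10 bond order of 0.88. I keep these numbers as one frozen picture.

Now the product side. It is `C=CC` plus `[H]/N=C(/C)N`. With labels: `C=[CH:3]C` and `[H]/[N:2]=[C:6](\[NH2:10])[CH3:9]`. In the hydrocarbon, C3 holds Ha where the amino group stood. In its partner, C6 holds three neighbours: N2 by a double bond, N10 by a single bond, and the methyl carbon C9. The amino group has changed carbons. That is all the drawings say.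

Before I take any label onward I state the bookkeeping. One atom, one label, from the first structure to the last: that is our bookkeeping. Among like atoms of a molecule the calculations do not say which one carries a label on.

Now the second step. Its reactant side is the pair I just drew. C3 holds Ha there. C9 is a methyl carbon there, and H9 is one of its hydrogens. N2 is the doubly bonded nitrogen with one hydrogen. What changes? On the bonds: in step 2 H9-Ha and N2-C3 form and C3-Ha and C9-H9 break. I read it off. Ha and H9 pair up as a molecule of two hydrogens. N2 takes the place on C3 that Ha held. Two further bonds change their order in the drawings. C6-N2 drops to a single bond. C9-C6 rises to a double bond. The reacting atoms are C3, Ha, H9, C9, C6 and N2. At the saddle point they form a ring of six atoms.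

How far has each of these bonds come? This saddle point shows H9-Ha at 1.01 Å and N2-C3 at 1.52 Å and C3-Ha at 1.43 Å and C9-H9 at 1.44 Å at the saddle point of step 2. The forming bonds come out with an H9-Ha bond order of 0.40 and an N2-C3 bond order of 0.89. The breaking bonds come with a C3-Ha bond order of 0.44 and a C9-H9 bond order of 0.44. The two bonds that change order have a C6-N2 bond order of 1.30 and a C9-C6 bond order of 1.31.

The product side is `C=C(C)NC(=C)N` plus `[H][H]`. With labels: `C=[C:3](C)[NH:2][C:6]([NH2:10])=[CH2:9]` and `[H][H]`. In the product N2 bridges C3 and C6 and holds one hydrogen. C3 has its methyl group and its terminal methylene double bond. C6 has an amino group and a double bond to C9, now a methylene end. Ha and H9 are bonded to each other and to nothing else.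

From the first structure to the last, by the labels: N10-C6, H9-Ha and N2-C3 are there at the end and were not at the start; C6-Ha, C3-N10 and C9-H9 were there at the start and are not at the end; C3-Ha forms and breaks again on the way.

How high do the two saddle points lie? Where does this road stop, above or below the starting molecules?

Now the energies, with their conventions stated before any number. At B3LYP-D3/TZVP in the gas phase, all energies are electronic energies, without zero-point or thermal corrections; a barrier counts from the side before its step, each molecule optimised on its own. The RGD1 data set reports no path followed from any of these saddle points at a DFT level: it tied each to its reaction by a trained classifier; the energies, at B3LYP-D3/TZVP, are the set's; the bond orders and charges, at B3LYP-D3(BJ)/def2-SVP on its geometries, are ours. No number here says that a molecule would take this road. Each step stands in the data set as an entry of its own, and we have laid them end to end: one entry's product side is the next entry's reactant side, and its energies in the two entries agree within 0.05 kcal/mol. The profile in kcal/mol, heights counted from the starting molecules: step 1, a barrier of 78.8 to a saddle point at 78.8, products at -8.4; step 2, a barrier of 78.7 to a saddle point at 70.3, products at 15.7.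

Next I set the two barriers side by side and look at where the chain stops. On the barriers: step 1's barrier, 78.8 kcal/mol, is the largest, but step 2's, 78.7 kcal/mol, lies within 3.0 kcal/mol of it: no step of this chain is called the slowest. On the closing side: this chain ends 15.7 kcal/mol above the starting molecules.

Then I turn to heights: the top of the profile, the rise to it, and how one height is built. On the top: no point of this chain lies higher than the saddle point of step 1, 78.8 kcal/mol above the starting molecules. On the rise: from the starting molecules to the saddle point of step 1 this chain rises by 78.8 kcal/mol: the largest rise from any of its points to a later saddle point. For the second step, laid out: the products of step 1 lie 8.4 kcal/mol below the starting molecules; step 2's barrier is 78.7 kcal/mol; so its saddle point lies 70.3 kcal/mol above the starting molecules.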